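`C[C:6]([CH:4]=[CH2:7])=[CH2:1].C[C:9]([N+](=O)[O-])=[CH2:2]`

Student: Across these five dienes, which differ only in the group on C6, what happens to the barrier, and which other quantity changes with it?

Start with what the drawings show. Take the methyl member, `C[C:6]([CH:4]=[CH2:7])=[CH2:1].C[C:9]([N+](=O)[O-])=[CH2:2]>>C[C:6]1=[CH:4][CH2:7][C@@:9](C)([N+](=O)[O-])[CH2:2][CH2:1]1`. One partner is the diene `C[C:6]([CH:4]=[CH2:7])=[CH2:1]`, a chain of four carbons running C7, C4, C6, C1. The two ends, C7 and C1, are methylene carbons. C4 carries a hydrogen, and C6 carries the group that varies. The other partner is the nitroalkene `C[C:9]([N+](=O)[O-])=[CH2:2]`, and it is the same molecule in every member. Its C9 carries both a methyl group and the nitro group, while C2 is a plain methylene end.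

Two bonds form: C7-C9 forms, and C1-C2 forms. Inside the diene, C7-C4 drops to a single bond, C6-C1 drops to a single bond, and C4-C6 rises to a double bond. In the nitroalkene, C9-C2 drops to a single bond. The reacting atoms form a ring of six atoms at the transition state, and the product `CC1=CC[C@@](C)([N+](=O)[O-])CC1` is a cyclohexene.

Now locate the varied group. C6 is an inner carbon of the diene, directly bonded to C1 and one atom further away from C7. It ends up on the new double bond of the product. As drawn, the five members fall into groups by the atom attached to C6. Carbon is attached in the methyl, trifluoromethyl and cyano members, as in `C=CC(=C)C(F)(F)F` and `C=CC(=C)C#N`. A halogen is attached in the fluoro and chloro members, `C=CC(=C)F` and `C=CC(=C)Cl`.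

How high is the climb in each case? A word on conventions before any energy: barriers are counted from the separated molecules; unless something else is named they are given in electronic energy, in the gas phase, at ωB97M-V/def2-TZVP//B3LYP-D3(BJ)/def2-SVP. Each member's transition state is the exo one; the endo paths are not compared here. Among the members with carbon on C6, the barrier in electronic energy above the separated molecules at ωB97M-V/def2-TZVP//B3LYP-D3(BJ)/def2-SVP in the gas phase for the methyl member, 18.0 kcal/mol, is higher than that for the trifluoromethyl member, 16.1 kcal/mol. Going on to the next neighbour, the barrier in electronic energy above the separated molecules at ωB97M-V/def2-TZVP//B3LYP-D3(BJ)/def2-SVP in the gas phase for the trifluoromethyl member, 16.1 kcal/mol, is lower than that for the cyano member, 17.5 kcal/mol. Crossing over to the halogens, the barrier in electronic energy above the separated molecules at ωB97M-V/def2-TZVP//B3LYP-D3(BJ)/def2-SVP in the gas phase for the cyano member, 17.5 kcal/mol, and that for the fluoro member, 18.4 kcal/mol, are about the same. Within the halogen pair, the barrier in electronic energy above the separated molecules at ωB97M-V/def2-TZVP//B3LYP-D3(BJ)/def2-SVP in the gas phase for the chloro member, 17.3 kcal/mol, is lower than that for the fluoro member, 18.4 kcal/mol. The whole set spans a range of 2.3 kcal/mol between the lowest and the highest value of the barrier in electronic energy above the separated molecules at ωB97M-V/def2-TZVP//B3LYP-D3(BJ)/def2-SVP in the gas phase in the series.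

Which other quantity varies from member to member? Take the reaction energy to begin with. The computed values stand in rising order of the reaction energy in electronic energy between the separate, relaxed molecules of the two sides at ωB97M-V/def2-TZVP//B3LYP-D3(BJ)/def2-SVP in the gas phase: the trifluoromethyl member, -52.6 kcal/mol; the chloro member, -50.7 kcal/mol, and the cyano member, -50.7 kcal/mol, and the methyl member, -50.4 kcal/mol, and the fluoro member, -49.8 kcal/mol, about the same.

Next, where along the path does the saddle point lie? For this, bond orders are Wiberg bond orders in the IAO basis and charges are IAO charges, at B3LYP-D3(BJ)/def2-SVP. By that measure, the transition state is early in all five members.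

How evenly do the two new bonds develop? The ends of the nitroalkene differ as drawn, and that makes the question worth asking. In the optimised structure, C1-C2 at the transition state of the methyl member, 2.08 Å, is shorter than C7-C9, 2.51 Å, and the evenness comes out as a synchronicity of 0.67 at the transition state of the methyl member. For comparison, C7-C9 at the transition state of the trifluoromethyl member, 2.48 Å, is longer than C1-C2, 2.09 Å, with a synchronicity of 0.72 at the transition state of the trifluoromethyl member. The cyano saddle point has 2.56 Å for C7-C9 and 2.07 Å for C1-C2 at the transition state of the cyano member, along with a synchronicity of 0.64 at the transition state of the cyano member. The fluoro case shows 2.53 Å for C7-C9 and 2.07 Å for C1-C2 at the transition state of the fluoro member and a synchronicity of 0.65 at the transition state of the fluoro member. Finally, the chloro case shows 2.53 Å for C7-C9 and 2.07 Å for C1-C2 at the transition state of the chloro member and a synchronicity of 0.65 at the transition state of the chloro member.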